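When the azide `N#Cc1cccc([N:8]=[N+:4]=[N-:7])c1` meets the alkene `CO/[CH:3]=[CH:2]/C#N`, to which end of the azide chain does the cyano-bearing carbon bind? The azide has a chain of three nitrogens on a benzene ring that also holds a cyano group: N8 is bonded to the ring, N4 stands in the middle of the chain, and N7 is the terminal atom. The alkene has one substituent on each carbon of its double bond: C3 bears the methoxy group and C2 bears a cyano group. Two pairings of chain ends with alkene carbons are open.

On the cyano-bearing carbon at terminal nitrogen path, the atoms pair as drawn in `N#Cc1cccc([N:8]=[N+:4]=[N-:7])c1.CO/[CH:3]=[CH:2]/C#N>>CO[C@H:3]1[N:8](c2cccc(C#N)c2)[N:4]=[N:7][C@@H:2]1C#N`, and N8-C3 and N7-C2 are the two new bonds. On the cyano-bearing carbon at substituted nitrogen path, the pairing is `N#Cc1cccc([N:8]=[N+:4]=[N-:7])c1.CO/[CH:3]=[CH:2]/C#N>>CO[C@@H:3]1[N:7]=[N:4][N:8](c2cccc(C#N)c2)[C@H:2]1C#N`, and N8-C2 and N7-C3 are the two new bonds. Each product holds a five-membered ring of three nitrogens and two carbons. On both paths, C2-C3 drops to a single bond, and N8-N4 drops to a single bond as well. The two products differ in the neighbours of N8 and N7: where one ring has the methoxy-bearing carbon on N8, the other has the cyano-bearing carbon there.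

Three questions stand open. How far have the new bonds come at each transition state? How high is each barrier? How do the two products compare in energy?

Both transition states contain a ring of five reacting atoms: N8, N4, N7, C2 and C3. For the progress of each new bond, the bond orders are of Wiberg's kind, in the IAO basis, at B3LYP-D3(BJ)/def2-SVP. Take the pairing of C3 with N8: N8-C3 has covered 35% of the way to its product bond order at the transition state of the cyano-bearing carbon at terminal nitrogen path, and N7-C2 has covered 41% of the way to its product bond order. Now the other pairing: N8-C2 has covered 36% of the way to its product bond order at the transition state of the cyano-bearing carbon at substituted nitrogen path, and N7-C3 has covered 44% of the way to its product bond order. As for the position on the path, the transition state is early in both paths.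

The second question concerns the heights of these two structures. Unless something else is named, barriers are counted from the separated molecules and given in electronic energy, in the gas phase, at ωB97M-V/def2-TZVP//B3LYP-D3(BJ)/def2-SVP. Going from the cyano-bearing carbon at substituted nitrogen path to the cyano-bearing carbon at terminal nitrogen path lowers the barrier in electronic energy above the separated molecules at ωB97M-V/def2-TZVP//B3LYP-D3(BJ)/def2-SVP in the gas phase by 3.8 kcal/mol, from 25.7 kcal/mol to 21.9 kcal/mol. The cyano-bearing carbon at terminal nitrogen path is favoured over the cyano-bearing carbon at substituted nitrogen path, of the paths computed.

Do the two transition states differ in how far their bonds have come? The two paths are about the same in the mean share of their change in bond order that the two forming bonds have made and the synchronicity, all at the transition state.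

The drawings leave one further contrast, in the products. Both contain the same atoms, with the methoxy and cyano groups exchanged between the two ring carbons. For these two isomers, the reaction energy in electronic energy between the separate, relaxed molecules of the two sides at ωB97M-V/def2-TZVP//B3LYP-D3(BJ)/def2-SVP in the gas phase on the cyano-bearing carbon at terminal nitrogen path, -22.9 kcal/mol, is lower than that on the cyano-bearing carbon at substituted nitrogen path, -21.0 kcal/mol.

How does the pair of barriers look at the level used to optimise the structures? The barrier in electronic energy above the separated molecules at B3LYP-D3(BJ)/def2-SVP in the gas phase on the cyano-bearing carbon at substituted nitrogen path, 19.9 kcal/mol, is higher than that on the cyano-bearing carbon at terminal nitrogen path, 15.8 kcal/mol.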